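What has to happen to the bonds in `C=[CH:7][O:1][C:9](=C)[OH:3]>>C=[C:9]=[O:1].C=[CH:7][OH:3]`, and how high is the barrier of this step?

C7-O3 has to form, while C7-O1 and C9-O3 have to break. A class means here the same pattern of bonds that form, break or change their order, between the same elements; its members are steps of two public data sets, computed anew.

Let us go through the starting molecule, `C=[CH:7][O:1][C:9](=C)[OH:3]`, one atom at a time. It is an ether, and O1 is its bridging oxygen, bonded to C7 on one side and to C9 on the other. C7 carries one hydrogen and a double bond to a terminal methylene group, and this arm of the ether is a vinyl group. C9 also carries a double bond to a terminal methylene group, and its remaining neighbour is O3, the oxygen of a hydroxyl group. C9 therefore holds two oxygens, O1 and O3, while C7 holds one, O1. O1 bears no hydrogen and O3 bears one.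

Now look at what the drawing asks of these four atoms. One molecule is drawn on the left and two on the right, with no other reagent present. The hydrogen on O3 stays on O3, and both methylene groups stay where they are, each double-bonded to its own carbon. What changes its carbon is the hydroxyl group, which starts on C9 and ends on C7. At the saddle point the reacting atoms form a ring of four atoms, running C7, O1, C9, O3 and back to C7.

C9-O1 rises to a double bond, and this gives ketene, `C=[C:9]=[O:1]`, in which C9 bears double bonds to O1 and to its methylene carbon. The other product is vinyl alcohol, `C=[CH:7][OH:3]`, in which C7 bears O3 in place of O1.

Counted from the minimum at the reactant end of the path: electronic energies, gas phase, geometries from B3LYP-D3(BJ)/def2-SVP throughout.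

From M06-2X/def2-TZVP to ωB97M-V/def2-TZVP this step's barrier goes from 68.8 kcal/mol to 65.4 kcal/mol: by -3.4 kcal/mol. The class's own record, 112 steps computed alike: a median move of -3.6 kcal/mol, eight of ten from -5.0 kcal/mol to -2.8 kcal/mol: this step lies inside that span. For a next step of this class computed alike: add the class's median to the barrier at M06-2X/def2-TZVP and allow for 1.4 kcal/mol: in eight of ten or more of these steps the sum lay that near the barrier at ωB97M-V/def2-TZVP. This step's own sum, 65.2 kcal/mol, misses its barrier at ωB97M-V/def2-TZVP by 0.2 kcal/mol: within the allowance; without the median added the miss is 3.4 kcal/mol; this step is one of the 112 steps counted.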